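`CS(=O)(=O)[N:5]=[N+:9]=[N-:1].COC(=O)[C:2]#[C:6]C(F)(F)F`

Two bonds have to be made, N5-C2 and N1-C6, and the drawing marks none for outright breaking; a sceptic checks that against the structures themselves: `CS(=O)(=O)[N:5]=[N+:9]=[N-:1].COC(=O)[C:2]#[C:6]C(F)(F)F>>COC(=O)[c:2]1[n:5](S(C)(=O)=O)[n:9][n:1][c:6]1C(F)(F)F`. As drawn, from left to right, this step is a 1,3-dipolar cycloaddition of an azide to an alkyne.

Read the left side atom by atom. The azide is a chain of three nitrogens, N5, N9 and N1. N5 carries the sulfonyl group, with its methyl on sulfur, N9 stands in the middle with the formal positive charge, and N1 is the terminal atom with the formal negative charge. The alkyne has two carbons, C2 and C6, joined by a triple bond. C2 carries the methyl ester group and C6 the trifluoromethyl group.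

Now the right side. The product holds a five-membered ring of three nitrogens and two carbons. Inside it N5 is bonded to C2, and N1 to C6. N5 keeps its sulfonyl group, C2 its ester group and C6 its trifluoromethyl group. N9 stands between N5 and N1 in the ring. C2-C6 is drawn there as a ring bond, and the triple bond of the alkyne is gone from the drawing. So the two ends of one chain have to reach the two ends of one triple bond, and the drawing fixes the pairs: N5 with C2, N1 with C6.

Energies need terms, and a sceptic fixes them at the outset: here the level is B3LYP-D3(BJ)/def2-SVP in the gas phase, energies are told in electronic energy and a barrier is measured from the complex of the two partners, save where something else is named. The bond orders are of Wiberg's kind, in the IAO basis and the charges are IAO charges.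

Take the two pairs, N5 with C2 and N1 with C6: how far apart do they stand on the climb, and what energy goes with that? At 24% of the stretch of the path in which the bonds change, the electronic energy at B3LYP-D3(BJ)/def2-SVP in the gas phase is 18.4 kcal/mol above the complex of the two partners, with N5-C2 at 2.28 Å (bond order 0.17), N1-C6 at 2.23 Å (0.21).

Where on the path does the transition state lie? The transition state comes at 34% of the stretch of the path in which the bonds change. How high does it stand? The calculation gives a barrier of 19.4 kcal/mol above the complex of the two partners, in electronic energy at B3LYP-D3(BJ)/def2-SVP in the gas phase. Beside it stands a barrier of 23.0 kcal/mol above the complex of the two partners, in electronic energy at ωB97M-V/def2-TZVP//B3LYP-D3(BJ)/def2-SVP in the gas phase.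

How far have the bond changes come at that saddle? Judged by how far the bond changes have come at the transition state, 23% on average (under 40% early, over 60% late), the transition state is early; the per cent of the stretch says where it lies on the way, which is another measure. The path runs in one stage.

What do N5-C2 and N1-C6 show further along the path, with the saddle behind them? At 49% of the stretch of the path in which the bonds change, the electronic energy at B3LYP-D3(BJ)/def2-SVP in the gas phase is 16.7 kcal/mol above the complex of the two partners, with N5-C2 at 2.05 Å (bond order 0.43), N1-C6 at 1.92 Å (0.55).

The path goes on beyond the point at 49% of that stretch: the energy there is still 77.5 kcal/mol above the minimum at the product end of the path. For the whole step there is a reaction energy that comes to -60.8 kcal/mol between the minima at the two ends of the path, in electronic energy at B3LYP-D3(BJ)/def2-SVP in the gas phase.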